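Which bonds have to be made and broken, and between which labelled atoms, in `FC(F)(F)c1cccc([C:5]2=[CH:9][C@H:6]([SiH3:3])[CH:2]=[CH:8]2)c1>>FC(F)(F)c1cccc([C:5]2=[CH:8][C@@H:2]([SiH3:3])[CH:6]=[CH:9]2)c1`? The step drawn here, read from left to right, is a [1,5]-sigmatropic shift of a silyl group around a cyclopentadiene ring. Start with the silicon, Si3. In the reactant it is bonded to C6, and that bond, Si3-C6, breaks. The new bond is Si3-C2, and C2 is the ring neighbour of C6. These are the two bonds made or broken outright; everything else is a change of bond order among the ring carbons.

What does the reactant look like around them? It has a ring of five carbons, C5, C9, C6, C2 and C8, with double bonds at C5-C9 and C2-C8. C6 is the one ring carbon with four single bonds: it bears a hydrogen and the silyl group, and it is a stereocentre as drawn. C9, C2 and C8 each bear one hydrogen. C5 bears no hydrogen; its substituent is a phenyl ring with a trifluoromethyl group in the meta position, and none of the bonds of that substituent changes in this step.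

And the double bonds? C5-C9 drops to a single bond and C2-C8 drops to a single bond, while C6-C9 rises to a double bond and C8-C5 rises to a double bond. What is new in the product? C2 now bears the silyl group and a hydrogen and is the stereocentre, and C6 is left with its one hydrogen. Compare the two structures and you find the same connectivity with the opposite configuration at the stereocentre: the product is the mirror image of the reactant.

Gas phase, electronic energies, barriers from the reactant at its lowest located minimum; the geometries come from B3LYP-D3(BJ)/def2-SVP. The barrier of this step: 14.6 kcal/mol at B3LYP/def2-SVP; 14.2 kcal/mol at B3LYP-D3(BJ)/def2-SVP; the move, -0.4 kcal/mol. The class's own record, 212 steps computed alike: a median move of -0.4 kcal/mol, eight of ten from -1.1 kcal/mol to +0.4 kcal/mol: this step lies inside that span. The class's median move, -0.4 kcal/mol, is small: what counts on a next step of this class computed alike is the allowance: the barrier at B3LYP/def2-SVP with the median added came within 0.8 kcal/mol of the barrier at B3LYP-D3(BJ)/def2-SVP in eight of ten or more of these steps. Held against this step: the sum, 14.2 kcal/mol, lies 0.0 kcal/mol from the barrier at B3LYP-D3(BJ)/def2-SVP, 14.2 kcal/mol: inside the allowance.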